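`[H]/[O+]=[C-:3]\C(=[NH2+])[N:6]([CH2-])[CH:2](C)C`

Note to self: go through the drawn atoms once before touching any energy.

What sits where. C2 is the tertiary-looking carbon of an isopropyl group, the one carrying the two methyl groups, and in the reactant it hangs on N6. N6 has two further neighbours: a methylene end with a formal minus charge, and the carbon that links N6 to C3. Call that one the linking carbon. It has a double bond to a nitrogen with two hydrogens and a formal plus charge. C3, its third neighbour, has a formal minus charge and a double bond to an oxygen with one hydrogen and a formal plus charge. Four formal charges in all, then, on the reactant.

The reaction as drawn: `[H]/[O+]=[C-:3]\C(=[NH2+])[N:6]([CH2-])[CH:2](C)C>>C=[N:6]/C(N)=[C:3](/O)[CH:2](C)C`.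

Read across the arrow. On the right, the isopropyl group stands on C3 through C2. C3 also carries a hydroxyl group and has a double bond to the linking carbon. The linking carbon now has an amino group, N6 has a double bond to the methylene carbon, and the formal charges are gone. So the isopropyl group moves from N6 to C3: C2-C3 forms and C2-N6 breaks, and both bonds share the carbon C2.

Open points. Where on the path does the transition state lie? How high is it? Do C2-N6 and C2-C3 change together or one after the other?

For the numbers, what follows is electronic energy at B3LYP-D3(BJ)/def2-SVP in the gas phase wherever nothing else is named, with each barrier counted from the minimum at the reactant end of the path. For the bonds, bond orders are Wiberg bond orders in the IAO basis.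

Now the path. The atoms to watch are C2, C3 and N6, and the thing to read is the distance from C2 to each of the other two. In the calculation, at 1% of the stretch of the path in which the bonds change the electronic energy at B3LYP-D3(BJ)/def2-SVP in the gas phase is 14.4 kcal/mol above the minimum at the reactant end of the path, with C2-C3 at 2.58 Å (bond order 0.03), C2-N6 at 1.67 Å (0.83).

Next, the top of the climb. Where does the transition state lie? The transition state comes at 40% of the stretch of the path in which the bonds change, and judged by how far the bond changes have come, the transition state is central.

How high is that point? The climb comes out as a barrier of 36.6 kcal/mol in electronic energy above the minimum at the reactant end of the path at B3LYP-D3(BJ)/def2-SVP in the gas phase. Beside that stands a barrier of 40.9 kcal/mol in electronic energy above the minimum at the reactant end of the path at ωB97M-V/def2-TZVP//B3LYP-D3(BJ)/def2-SVP in the gas phase.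

Do C2-N6 and C2-C3 change together or one after the other? C2-N6 is half changed at 33% of the stretch of the path in which the bonds change, and C2-C3 is half changed at 50% of that stretch. At the transition state, C2-N6 is further along than C2-C3.

Does the path break into stages? The path runs in one stage.

Now the saddle point itself, with both bonds to C2 in view. At 40% of the stretch of the path in which the bonds change the electronic energy at B3LYP-D3(BJ)/def2-SVP in the gas phase is 36.6 kcal/mol above the minimum at the reactant end of the path, with C2-C3 at 2.41 Å (bond order 0.36), C2-N6 at 2.15 Å (0.36).

At 40% of that stretch the path is not yet at its end: the energy there lies 100.0 kcal/mol above the minimum at the product end of the path. The calculation finds a reaction energy of -63.4 kcal/mol in electronic energy between the minima at the two ends of the path at B3LYP-D3(BJ)/def2-SVP in the gas phase.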